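The forecaster could see the drawn structures, the bonds that change, the level, the medium and what was asked. It could see no number of the calculation. The step in question is `C[C:7](C)=[CH:10]F.CC(C)[C:3](=[O:2])[O:5][OH:8]>>C[C:7]1(C)[C@@H:10](F)[O:8]1.CC(C)[C:3]([OH:2])=[O:5]`. The step drawn here, read from left to right, is an epoxidation of an alkene by a peracid (the Prilezhaev reaction). Partner A is `C[C:7](C)=[CH:10]F`, which bears C7 and C10, and partner B is `CC(C)[C:3](=[O:2])[O:5][OH:8]`, which bears O2, C3, O5, O8 and H8.

Partner A has a carbon-carbon double bond between C7 and C10; C7 bears two methyl groups, and C10 bears a fluorine and a hydrogen. In partner B, O8 bears H8 and is bonded to O5, O5 is bonded to C3, and C3 carries the doubly bonded O2 and an isopropyl group. As drawn, O8 bonds to both C7 and C10 and so ends in a ring with them, the O8-O5 and O8-H8 bonds break, and the new H8-O2 bond forms.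

The forecaster reasoned that the two methyl groups on C7 should raise the alkene's filled orbital and make the alkene more nucleophilic toward the electrophilic oxygen. It argued that the fluorine on C10 would counteract that activation by pulling electron density inductively. The forecaster judged the peracid to be a moderately reactive oxidant. It expected the fluorine to nudge the barrier upward a little. For the transition state the forecaster expected the two forming carbon-oxygen distances to be similar but not identical. It reasoned that the bond to C10 would be the shorter one, because the approach to that carbon should be geometrically easier. It expected the bond to the more substituted C7 to be the longer one. The forecaster concluded that the transition state would be early, because the forming distances should lie far from the final epoxide bond lengths and the peroxide bond should be only partly broken.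

Now the energies. Unless something else is named, barriers are counted from the separated molecules and given in electronic energy with zero-point energy, in the gas phase, at PBE0-D3(BJ)/def2-SVP//B3LYP-D3(BJ)/def2-SVP. For the step as a whole, the calculation gives a reaction energy that comes to -59.3 kcal/mol in electronic energy with zero-point energy between the separate, relaxed molecules of the two sides at PBE0-D3(BJ)/def2-SVP//B3LYP-D3(BJ)/def2-SVP in the gas phase. How high is the pass between the two ends? One set of structures, the saddle point and the minima on both sides as optimised at B3LYP-D3(BJ)/def2-SVP, gives a barrier in electronic energy with zero-point energy above the separated molecules in the gas phase of 9.7 kcal/mol at B3LYP-D3(BJ)/def2-SVP, 8.8 kcal/mol at B3LYP-D3(BJ)/6-31G(d), 15.6 kcal/mol at PBE0-D3(BJ)/def2-TZVP, 22.1 kcal/mol at ωB97X-D/def2-TZVP and 13.3 kcal/mol at PBE0-D3(BJ)/def2-SVP. The blind forecast of 15.0 kcal/mol for the barrier in electronic energy with zero-point energy above the separated molecules at PBE0-D3(BJ)/def2-SVP//B3LYP-D3(BJ)/def2-SVP in the gas phase turned out 1.7 kcal/mol too high, which counts as a hit.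

Next come the two partners at the saddle point. The electronic distortion energy of partner A at B3LYP-D3(BJ)/def2-SVP in the gas phase, 1.8 kcal/mol, is smaller than that of partner B, 27.1 kcal/mol. The computed energies also include an electronic interaction energy of -18.8 kcal/mol between the two distorted partners at the transition state at B3LYP-D3(BJ)/def2-SVP in the gas phase. The frontier orbitals of the separate partners are the other thing to set side by side. The gap from the HOMO of partner A to the LUMO of partner B at B3LYP-D3(BJ)/def2-SVP, 6.2 eV, is smaller than the gap from the HOMO of partner B to the LUMO of partner A at B3LYP-D3(BJ)/def2-SVP, 8.4 eV.

Attention can now pass to the geometry of the saddle point. The optimised structure has a C7-O8 distance of 2.16 Å at the transition state. The forecast of 2.20 Å for C7-O8 turned out 0.04 Å too long, which counts as a hit. At the other alkene carbon it has a C10-O8 distance of 2.01 Å. The forecast of 2.00 Å for C10-O8 turned out 0.01 Å too short, which counts as a hit. C7-O8 at the transition state, 2.16 Å, is longer than C10-O8, 2.01 Å. The closed ring has a C7-O8 distance of 1.48 Å at the product end of the path and a C10-O8 distance of 1.39 Å. For the peroxide link the optimised structures have an O8-O5 distance of 1.43 Å at the reactant end of the path and an O8-O5 distance of 1.85 Å at the transition state. The migrating hydrogen sits between its two oxygens: O8-H8 at the transition state, 1.01 Å, is shorter than H8-O2, 1.61 Å.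

How far has each bond come? By bond order is meant the Wiberg bond order in the IAO basis, by charge the IAO charge, at B3LYP-D3(BJ)/def2-SVP. The path has a single stage. The saddle point carries a C7-O8 bond order of 0.25 at the transition state and a C10-O8 bond order of 0.32. On the peracid side it carries an O8-O5 bond order of 0.50 and an O8-H8 bond order of 0.71. C7-O8 has covered 29% of the way to its product bond order, and C10-O8 has covered 32% of the way to its product bond order. O8-O5 has covered 48% of the way to its product bond order, and O8-H8 has covered 10% of the way to its product bond order. Along the path O8-H8 lags behind O8-O5. The several forming and breaking bonds have made 27% of their change in bond order on average at the transition state. The blind forecast that the transition state would be early holds: this is an early transition state.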